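A: On seeing `[N:2]#[C:8][CH:3]1CC=CC1` beside `[C-:8]#[N+:2][CH:3]1CC=CC1`, the forecaster thought at once of a shift of the ring carbon C3 from one end of the cyano group to the other. As drawn, C8-C3 breaks and N2-C3 forms, and nothing else in the five-membered ring is redrawn.

B: How did it picture the saddle point?

A: The forecaster pictured C3 lying side-on to the cyano group and partly bonded to both of its atoms. It reasoned that a strong carbon-carbon bond would have to loosen before the new bond to nitrogen could give anything back. It expected positive character on the migrating carbon and negative charge on the cyanide part.

B: And the height of the barrier?

A: The forecaster argued that the isonitrile should lie above the nitrile, so that the climb would contain both the cost of the rearrangement itself and the energy difference of the two isomers. It then mistakenly assumed that the ring double bond would help to spread the positive character on C3, and it expected this to take something off the barrier of a plain alkyl group; in fact a saturated carbon on each side keeps C3 out of conjugation with the double bond.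

B: What about the two partial bonds?

A: Both should be stretched, the forecaster thought, and the breaking bond should be the longer of the two. It reasoned that a cation-like carbon would be kept only weakly by an intact cyanide unit.

B: And the position of the saddle point on the path?

A: The forecaster inferred from the expected energy difference that the transition state would look like the product, that is, late.

B: Then to the calculation. What is the shape of the path?

A: In the calculation the path has a single stage.

B: Geometry next. Where does the breaking bond start, and where is it at the top?

A: The optimised nitrile has C8-C3 at 1.46 Å at the reactant end of the path. The saddle point shows C8-C3 at 1.88 Å at the transition state. On that length, the forecast of 1.92 Å for C8-C3 was 0.04 Å too long, which counts as a hit.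

B: And the bond to nitrogen?

A: The same structure has N2-C3 at 1.86 Å. The forecast of 1.84 Å for N2-C3 was 0.02 Å too short, which counts as a hit. In the isonitrile the computed path arrives at N2-C3 at 1.43 Å at the product end of the path.

B: Now the energies. Which convention applies?

A: One statement covers it: energies are given in electronic energy at M06-2X/def2-TZVP//B3LYP-D3(BJ)/def2-SVP in the gas phase, unless something else is named, and a barrier is counted from the minimum at the reactant end of the path.

B: How do the two isomers stand to each other?

A: The calculation finds a 19.4 kcal/mol reaction energy in electronic energy between the minima at the two ends of the path at M06-2X/def2-TZVP//B3LYP-D3(BJ)/def2-SVP in the gas phase.

B: And the barrier, with the other functionals for comparison?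

A: On the geometry's own level there is a barrier in electronic energy above the minimum at the reactant end of the path at B3LYP-D3(BJ)/def2-SVP in the gas phase that comes to 64.1 kcal/mol. A second single point yields a barrier in electronic energy above the minimum at the reactant end of the path at ωB97M-V/def2-TZVP//B3LYP-D3(BJ)/def2-SVP in the gas phase that comes to 58.3 kcal/mol. The third value is a barrier in electronic energy above the minimum at the reactant end of the path at M06-2X/def2-TZVP//B3LYP-D3(BJ)/def2-SVP in the gas phase that comes to 59.4 kcal/mol. Against this value, the blind forecast of 53.0 kcal/mol for the barrier in electronic energy above the minimum at the reactant end of the path at M06-2X/def2-TZVP//B3LYP-D3(BJ)/def2-SVP in the gas phase was 6.4 kcal/mol too low.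

B: That leaves the question of how far the bonds have come at the top. What is being counted?

A: For what comes now, bond orders are Wiberg bond orders in the IAO basis and charges are IAO charges, at B3LYP-D3(BJ)/def2-SVP. The saddle point carries a bond order of 0.46 for N2-C3 at the transition state and a bond order of 0.46 for C8-C3.

B: And as shares of the whole change?

A: For the forming bond, N2-C3 stands at 45% of its change in bond order. For the breaking bond, C8-C3 stands at 57% of its change in bond order. Over both, on average the two forming and breaking bonds stand at 51% of their change in bond order.

B: So where on the path does the saddle point lie?

A: As to its position, the blind forecast that the transition state would be late does not hold: the transition state is central.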